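How far does the barrier for this ring losing its carbon dioxide depend on the kind of calculation behind it?

Start with the step as drawn, `C/C(c1cccnc1)=[C:6]1\[CH2:3][C:9](=O)[O:2]1>>CC(c1cccnc1)=[C:6]=[CH2:3].O=[C:9]=[O:2]`. The step drawn here, read from left to right, is a loss of carbon dioxide from a 4-alkylidene beta-lactone to an allene.

Take the reactant atom by atom. It holds a four-membered ring of three carbons and one oxygen: C6, C3, C9 and O2. C3 is a methylene group with two hydrogens, and its ring neighbours are C6 and C9. C9 is the carbon of a carbonyl group: it bears a doubly bonded oxygen outside the ring and is joined to the ring oxygen O2, so C9 and O2 form the ester link of the lactone. On its other side O2 is singly bonded to C6. C6 bears no hydrogen. Outside the ring it has a double bond to a carbon that holds a methyl group and a pyridine ring, and the pyridine is attached through a ring carbon one atom removed from the ring nitrogen. That double bond to C6 is drawn on both sides of the arrow.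

Now the changes. Two single bonds break: C3-C9 and O2-C6. They are opposite edges of the ring, so the ring comes apart into two fragments, one holding C3 and C6, the other C9 and O2. Within those fragments, C3-C6 rises to a double bond and C9-O2 rises to a double bond. The carbon fragment is an allene, with C6 doubly bonded to both its carbon neighbours and C3 a terminal methylene. The other fragment is carbon dioxide, with C9 doubly bonded to each oxygen.

Gas phase, electronic energies, barriers from the reactant at its lowest located minimum; the geometries come from B3LYP-D3(BJ)/def2-SVP. Between B3LYP-D3(BJ)/def2-SVP and B3LYP-D3(BJ)/def2-TZVP this step's barrier moves by -4.0 kcal/mol: from 48.7 kcal/mol to 44.7 kcal/mol. The class's own record, 39 steps computed alike: a median move of -3.7 kcal/mol, eight of ten from -4.1 kcal/mol to -3.1 kcal/mol: this step lies inside that span. The barrier at B3LYP-D3(BJ)/def2-SVP with the class's median added came within 0.6 kcal/mol of the barrier at B3LYP-D3(BJ)/def2-TZVP in eight of ten or more of these steps: allow for as much on a next step of the class. For this step the sum is 45.0 kcal/mol and the barrier at B3LYP-D3(BJ)/def2-TZVP 44.7 kcal/mol: 0.3 kcal/mol apart, within the allowance; without the median added the miss is 4.0 kcal/mol; this step is itself among the 39 steps counted. B3LYP-D3(BJ)/def2-TZVP puts this step's barrier too low: on the same geometries ωB97M-V/def2-TZVP gives 52.4 kcal/mol.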